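`COC(=O)[CH:2]=[N+:7]=[N-:9].COC[C:5](C)=[S:1]`

C2-S1, N9-C5, C2-N7, S1-C5 and N7-N9 are the bonds at issue in `COC(=O)[CH:2]=[N+:7]=[N-:9].COC[C:5](C)=[S:1]>>COC[C@:5]1(C)[N:9]=[N:7][C@@H:2](C(=O)OC)[S:1]1`. As drawn, from left to right, this step is a 1,3-dipolar cycloaddition of a diazo compound to a thiocarbonyl group.

One reactant, `COC(=O)[CH:2]=[N+:7]=[N-:9]`, is methyl diazoacetate. C2 is its diazo carbon: it bears one hydrogen and the ester group, and it is double-bonded to N7. N7 is the central nitrogen and carries the formal positive charge, while the terminal N9 carries the formal negative charge. The other reactant, `COC[C:5](C)=[S:1]`, is a thioketone. Its carbon C5 is double-bonded to S1 and bears a methyl group and a methoxymethyl group. Neither reactant holds a ring.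

Two bonds form. C2-S1 joins the diazo carbon to sulfur, and N9-C5 joins the terminal nitrogen to the thiocarbonyl carbon. C2-N7 drops to a single bond, and S1-C5 drops to a single bond. N7-N9 is drawn as a double bond on both sides of the arrow. No bond is broken outright, and every atom of both reactants stays in the product. The ester group, the methyl group and the methoxymethyl group hold no bond that changes.

The product, `COC[C@:5]1(C)[N:9]=[N:7][C@@H:2](C(=O)OC)[S:1]1`, holds a new five-membered ring of S1, C2, N7, N9 and C5, and it carries no formal charges. C2 now bears hydrogen, the ester group, S1 and N7. C5 now bears the methyl group, the methoxymethyl group, S1 and N9. Both carbons are drawn as stereocentres with a defined configuration.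

Counted from the separated molecules: electronic energies, gas phase, geometries from B3LYP-D3(BJ)/def2-SVP throughout. This step's barrier is 13.2 kcal/mol at B3LYP/def2-SVP and 4.7 kcal/mol at B3LYP-D3(BJ)/def2-SVP: it moves by -8.5 kcal/mol. The class's own record, 34 steps computed alike: a median move of -8.3 kcal/mol, eight of ten from -9.2 kcal/mol to -6.5 kcal/mol: this step lies inside that span. Add the class's median to a barrier at B3LYP/def2-SVP: in eight of ten or more of these steps the sum lay within 1.8 kcal/mol of the barrier at B3LYP-D3(BJ)/def2-SVP; on a next step of the class allow for as much. On this step itself 13.2 kcal/mol with the median added gives 4.9 kcal/mol, 0.2 kcal/mol from the 4.7 kcal/mol at B3LYP-D3(BJ)/def2-SVP: within that allowance; taken as it is, the barrier at B3LYP/def2-SVP misses that at B3LYP-D3(BJ)/def2-SVP by 8.5 kcal/mol; this step is one of the 34 steps counted.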